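How far along its path does the saddle point of the step below lie, and where does that place it among the steps of its class? At the reactant end of the path, before any bond has started to change, two separate molecules are present, and the whole change reads `C[C:6]#[N+:7][O-:1].FC(F)(F)Oc1ccc([C:3]#[N:5])cc1>>C[c:6]1[n:7][o:1][c:3](-c2ccc(OC(F)(F)F)cc2)[n:5]1`. The step drawn here, read from left to right, is a 1,3-dipolar cycloaddition of a nitrile oxide to a nitrile.

One molecule is acetonitrile oxide, an unbranched chain in which C6 is joined to N7 by a triple bond and N7 to O1 by a single bond. As drawn, N7 carries the formal positive charge and O1 the formal negative charge. C6 bears a methyl group, its only substituent. O1 is the end of the chain and bears no substituent.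

The other molecule is a benzonitrile. Its C3 is joined to N5 by a triple bond, and C3 also bears a benzene ring. That ring carries a trifluoromethoxy group para to C3. N5 is the end atom of the cyano group and bears no substituent.

Which bonds must change? Comparing the two sides of the arrow, C6 has to meet N5, and O1 has to meet C3. So C6-N5 forms and O1-C3 forms. Each of these two new bonds joins an end of one molecule to an end of the other. No atom leaves, and the product holds every atom of both molecules. C6-N7 drops to a double bond, and N5-C3 drops to a double bond. N7-O1 is drawn as a single bond on both sides of the arrow.

The product has a five-membered ring, which runs from C6 through N7, O1, C3 and N5 and back to C6. It holds two carbons, two nitrogens and one oxygen. The methyl group stays on C6 and the substituted benzene ring stays on C3, with N5 between these two ring carbons. At the saddle point the reacting atoms form a ring of five atoms. What remains to be asked is how far the two forming bonds have come there.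

Counted from the complex of the two partners, the energies are electronic, at B3LYP-D3(BJ)/def2-SVP in the gas phase; how far a bond has come is measured by the share made of its change in Wiberg bond order from end to end of the path. This step's barrier is 19.1 kcal/mol and its reaction energy -48.5 kcal/mol. The saddle point has C6-N5 at 2.03 Å (bond order 0.31) and O1-C3 at 2.25 Å (bond order 0.21). There the two forming bonds have come 22% of their way on the mean; in its class, 59 steps computed alike, the median is 21% and eight of ten lie between 19% and 23%: this step lies at the upper edge of that span, within a point of its end. Of these steps the half with a reaction energy of -52.5 kcal/mol or under has its saddle points at a median of 20%, the other half at 22%: in this class the bonds have come less far at the saddle points of the more downhill steps; this step is of the less downhill half. From class to class: of the 154 classes computed alike, the third whose median reaction energies are the most downhill (-108.0 kcal/mol to -35.0 kcal/mol) has its classes' saddle points at a median of 26%, the middle third 39%, the third at the uphill end (-10.0 kcal/mol to +38.3 kcal/mol) 51%; this step's class, at -52.5 kcal/mol, is of the first third; for related steps textbooks know this direction, the more downhill the earlier the saddle point, as the Hammond postulate. Within 2 points of the median of this step's class: there lie eight of ten or more of its steps, and so much a next step of the class has to allow for; less far the more downhill that next step is.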